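`O=[S@@:9]1[O:3][CH2:6][CH:2]=[CH:7][C@@H:1]1c1cccc(Cl)c1`

Start with what sits around the ring. S9 carries an exocyclic oxygen and is bonded to O3 and C1. C1 bears one hydrogen and an aryl ring with a chlorine in the meta position. O3 is joined to the methylene end C6, and C2 and C7 link C6 back to C1 through the ring's double bond. Count around and you find six ring atoms. What do they do? Here is the step as drawn: `O=[S@@:9]1[O:3][CH2:6][CH:2]=[CH:7][C@@H:1]1c1cccc(Cl)c1>>O=[S:9]=[O:3].Clc1cccc(/[CH:1]=[CH:7]\[CH:2]=[CH2:6])c1`.

Follow the bonds. C1-S9 breaks and C6-O3 breaks. C1-C7 rises to a double bond, C2-C6 rises to a double bond, O3-S9 rises to a double bond, and C7-C2 drops to a single bond. As drawn, from left to right, this step is a retro-hetero-Diels-Alder loss of sulfur dioxide from a sultine to a diene.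

What should you anticipate from the structures alone? One would expect the aryl group on C1 to stabilize the transition state as C1-S9 lengthened. The forecaster expected the same group to lower the product energy through conjugation with the new diene. The forecaster reasoned that the carbon-sulfur bond was weak and that sulfur dioxide was a very stable small molecule. It concluded that the electronic reaction energy should be negative. It guessed a figure for the barrier as well.

So how high is the barrier? Energies are given in electronic energy at ωB97M-V/def2-TZVP//B3LYP-D3(BJ)/def2-SVP in the gas phase, unless something else is named, and a barrier is counted from the reactant at its lowest located minimum. The transition state computed for this step is the exo one; the endo one lies lower in energy. The calculation gives a 31.7 kcal/mol barrier in electronic energy above the reactant at its lowest located minimum at ωB97M-V/def2-TZVP//B3LYP-D3(BJ)/def2-SVP in the gas phase. As for the height of that saddle point, the blind forecast of 31.0 kcal/mol for the barrier in electronic energy above the reactant at its lowest located minimum at ωB97M-V/def2-TZVP//B3LYP-D3(BJ)/def2-SVP in the gas phase came out 0.7 kcal/mol too low, which counts as a hit.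

Is that the only number you can quote? Zero-point energy is the vibrational energy that a molecule retains in its lowest state. With it, you have a 30.0 kcal/mol barrier in electronic energy with zero-point energy above the reactant at its lowest located minimum at ωB97M-V/def2-TZVP//B3LYP-D3(BJ)/def2-SVP in the gas phase. Enthalpy brings a 30.1 kcal/mol barrier in enthalpy above the reactant at its lowest located minimum at ωB97M-V/def2-TZVP//B3LYP-D3(BJ)/def2-SVP in the gas phase. The next kind of energy offers a 30.1 kcal/mol barrier in free energy (harmonic, 1 atm) above the reactant at its lowest located minimum at ωB97M-V/def2-TZVP//B3LYP-D3(BJ)/def2-SVP in the gas phase. Change the standard state and you read a 30.1 kcal/mol barrier in free energy (harmonic, 1 M) above the reactant at its lowest located minimum at ωB97M-V/def2-TZVP//B3LYP-D3(BJ)/def2-SVP in the gas phase. Treat the low modes differently and you read a 29.9 kcal/mol barrier in free energy (low modes after Grimme, 1 atm) above the reactant at its lowest located minimum at ωB97M-V/def2-TZVP//B3LYP-D3(BJ)/def2-SVP in the gas phase. Change both and you reach a 29.9 kcal/mol barrier in free energy (low modes after Grimme, 1 M) above the reactant at its lowest located minimum at ωB97M-V/def2-TZVP//B3LYP-D3(BJ)/def2-SVP in the gas phase. On the geometry's own footing, going from electronic energy to free energy (harmonic, 1 atm) at B3LYP-D3(BJ)/def2-SVP in the gas phase lowers the barrier, counted from the reactant at its lowest located minimum, by 1.6 kcal/mol.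

Now keep the geometries and change the method. The barrier in electronic energy above the reactant at its lowest located minimum in the gas phase, always with the saddle point and the minima on both sides as optimised at B3LYP-D3(BJ)/def2-SVP, comes to 22.5 kcal/mol at B3LYP-D3(BJ)/def2-SVP, 32.7 kcal/mol at M06-2X/6-311+G(d,p), 30.0 kcal/mol at ωB97X-D/def2-TZVP and 31.7 kcal/mol at ωB97M-V/def2-TZVP. Take the shifts one at a time. Set against B3LYP-D3(BJ)/def2-SVP, M06-2X/6-311+G(d,p)//B3LYP-D3(BJ)/def2-SVP raises the barrier, counted from the reactant at its lowest located minimum, by 10.2 kcal/mol, both in electronic energy in the gas phase. Likewise, set against B3LYP-D3(BJ)/def2-SVP, ωB97X-D/def2-TZVP//B3LYP-D3(BJ)/def2-SVP raises the barrier, counted from the reactant at its lowest located minimum, by 7.5 kcal/mol, both in electronic energy in the gas phase.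

Does a continuum around the molecule move the barrier? Going from the gas phase to a conductor-like polarizable continuum model of acetonitrile at B3LYP-D3(BJ)/def2-SVP, in electronic energy, moves the barrier, counted from the reactant at its lowest located minimum, by 0.0 kcal/mol, which counts as about the same. Next, going from the gas phase to the SMD (solvation model based on density) continuum model of acetonitrile at B3LYP-D3(BJ)/def2-SVP, in electronic energy, moves the barrier, counted from the reactant at its lowest located minimum, by 0.1 kcal/mol, which counts as about the same. Then, going from the gas phase to a conductor-like polarizable continuum model of toluene at B3LYP-D3(BJ)/def2-SVP, in electronic energy, moves the barrier, counted from the reactant at its lowest located minimum, by 0.0 kcal/mol, which counts as about the same. Finally, going from the gas phase to the SMD (solvation model based on density) continuum model of toluene at B3LYP-D3(BJ)/def2-SVP, in electronic energy, moves the barrier, counted from the reactant at its lowest located minimum, by 0.2 kcal/mol, which counts as about the same.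

Where does the step lead? The calculation reports a reaction energy of 7.7 kcal/mol in electronic energy between the minima at the two ends of the path at ωB97M-V/def2-TZVP//B3LYP-D3(BJ)/def2-SVP in the gas phase. You also have a reaction energy of 9.7 kcal/mol in electronic energy between the minima at the two ends of the path at B3LYP-D3(BJ)/def2-SVP in the gas phase. The fragments show a reaction energy of 8.5 kcal/mol in electronic energy between the separate, relaxed molecules of the two sides at ωB97M-V/def2-TZVP//B3LYP-D3(BJ)/def2-SVP in the gas phase. The blind forecast of -5.0 kcal/mol for the reaction energy in electronic energy between the separate, relaxed molecules of the two sides at ωB97M-V/def2-TZVP//B3LYP-D3(BJ)/def2-SVP in the gas phase came out 13.5 kcal/mol too low.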